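`CC/[CH:2]=[N+:3](/C)[CH2-:5].CO[C:4](C)=[CH2:8]`

Which bonds must be made and broken between C2, C4, C5 and C8 can be read from `CC/[CH:2]=[N+:3](/C)[CH2-:5].CO[C:4](C)=[CH2:8]>>CC[C@@H:2]1[N:3](C)[CH2:5][C@:4](C)(OC)[CH2:8]1`. As drawn, from left to right, this step is a 1,3-dipolar cycloaddition of an azomethine ylide to an alkene. In the ylide, C2 bears an ethyl group and one hydrogen and is double-bonded to N3. N3 bears a methyl group and the formal positive charge, and it is also bonded to C5, a methylene carbon with the formal negative charge. In the alkene, C4 bears a methoxy group and a methyl group and is double-bonded to C8, a terminal methylene carbon. C2-C8 forms at one end of the ylide and C5-C4 forms at the other; C2-N3 drops to a single bond, and C8-C4 drops to a single bond. The product has a new five-membered ring containing N3 and carries no formal charges; C2 and C4 are now stereocentres, and C5 and C8 are ring methylene carbons. At the saddle point the reacting atoms form a ring of five atoms, in the endo arrangement with methyl as the reference group. Counted from the separated molecules: electronic energies, gas phase, geometries from B3LYP-D3(BJ)/def2-SVP throughout. This step's barrier reads 5.2 kcal/mol at B3LYP-D3(BJ)/def2-SVP and 9.6 kcal/mol at B3LYP-D3(BJ)/def2-TZVP, a move by +4.4 kcal/mol. The moves of 170 steps computed alike in its class have the median +3.6 kcal/mol; eight of ten moves range from +2.7 kcal/mol to +4.7 kcal/mol: this step lies inside that span. Take what B3LYP-D3(BJ)/def2-SVP gives for the barrier of a next step computed alike, add the class's median, and the result estimates the B3LYP-D3(BJ)/def2-TZVP barrier within an allowance of 1.1 kcal/mol: in the class itself that held for eight of ten or more of the steps. This step itself: 5.2 kcal/mol at B3LYP-D3(BJ)/def2-SVP against 9.6 kcal/mol at B3LYP-D3(BJ)/def2-TZVP, 4.4 kcal/mol apart; with the median added 8.8 kcal/mol, 0.8 kcal/mol apart: within the allowance. The 170 steps counted do not include this step.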